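I start with the drawing: `C[SiH:1](C)[O:9]/[CH:8]=[CH:4]\[C:6](c1c(F)c(F)c(F)c(F)c1F)=[O:2]>>C[SiH:1](C)[O:2]/[C:6](c1c(F)c(F)c(F)c(F)c1F)=[CH:4]\[CH:8]=[O:9]`. Si1 carries two methyl groups and one hydrogen. On the left it sits on O9, and O9 sits on C8. C8 is doubly bonded to C4. C4 is joined to C6, and C6 carries O2 as a carbonyl oxygen, along with a pentafluorophenyl ring. On the right Si1 sits on O2. So the O2-Si1 bond forms and the O9-Si1 bond breaks. C6-C4 rises to a double bond, and so does C8-O9. O2-C6 drops to a single bond, and so does C4-C8.

The step drawn here, read from left to right, is a 1,5-shift of a silyl group between the two oxygens of a silyl enol ether of a 1,3-dicarbonyl compound.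

Now I pin down where the structures come from. The saddle point and the minima on both sides were optimised at B3LYP-D3(BJ)/def2-SVP. Every other level here is a single point on those geometries. I have three questions. How high is the barrier at each level? On which side of zero does the reaction energy land at each level? How far does each level stand from the geometry's own?

Energies are given in electronic energy at B3LYP-D3(BJ)/def2-SVP in the gas phase, unless something else is named, and a barrier is counted from the reactant at its lowest located minimum. I begin at home: the step has to pass a 9.0 kcal/mol barrier in electronic energy above the reactant at its lowest located minimum at B3LYP-D3(BJ)/def2-SVP in the gas phase. With the basis set swapped, the same saddle point carries an 8.1 kcal/mol barrier in electronic energy above the reactant at its lowest located minimum at B3LYP-D3(BJ)/6-31G(d)//B3LYP-D3(BJ)/def2-SVP in the gas phase. Now I take the two levels that share a basis set. With the one I meet a 10.9 kcal/mol barrier in electronic energy above the reactant at its lowest located minimum at M06-2X/def2-TZVP//B3LYP-D3(BJ)/def2-SVP in the gas phase. With the other I meet an 8.5 kcal/mol barrier in electronic energy above the reactant at its lowest located minimum at PBE0-D3(BJ)/def2-TZVP//B3LYP-D3(BJ)/def2-SVP in the gas phase. The last level on my list gives the step a 9.8 kcal/mol barrier in electronic energy above the reactant at its lowest located minimum at ωB97X-D/def2-SVP//B3LYP-D3(BJ)/def2-SVP in the gas phase.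

Now the reaction energies, in the same order. I begin again at home, where the two sides stand at a reaction energy of -0.6 kcal/mol in electronic energy between the separate, relaxed molecules of the two sides at B3LYP-D3(BJ)/def2-SVP in the gas phase. With the basis set swapped, I read a reaction energy of -0.9 kcal/mol in electronic energy between the separate, relaxed molecules of the two sides at B3LYP-D3(BJ)/6-31G(d)//B3LYP-D3(BJ)/def2-SVP in the gas phase. The pair that shares a basis set comes next, and its opening member gives a reaction energy of 0.1 kcal/mol in electronic energy between the separate, relaxed molecules of the two sides at M06-2X/def2-TZVP//B3LYP-D3(BJ)/def2-SVP in the gas phase. Its partner gives a reaction energy of 0.5 kcal/mol in electronic energy between the separate, relaxed molecules of the two sides at PBE0-D3(BJ)/def2-TZVP//B3LYP-D3(BJ)/def2-SVP in the gas phase. The last level on my list gives a reaction energy of -0.3 kcal/mol in electronic energy between the separate, relaxed molecules of the two sides at ωB97X-D/def2-SVP//B3LYP-D3(BJ)/def2-SVP in the gas phase.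

That leaves the shifts, and I keep the same order. I start with the swapped basis set: set against B3LYP-D3(BJ)/def2-SVP, B3LYP-D3(BJ)/6-31G(d)//B3LYP-D3(BJ)/def2-SVP moves the barrier, counted from the reactant at its lowest located minimum, by 0.9 kcal/mol, which counts as about the same, both in electronic energy in the gas phase. I go on to the pair, where set against B3LYP-D3(BJ)/def2-SVP, M06-2X/def2-TZVP//B3LYP-D3(BJ)/def2-SVP raises the barrier, counted from the reactant at its lowest located minimum, by 1.9 kcal/mol, both in electronic energy in the gas phase. For its partner, set against B3LYP-D3(BJ)/def2-SVP, PBE0-D3(BJ)/def2-TZVP//B3LYP-D3(BJ)/def2-SVP moves the barrier, counted from the reactant at its lowest located minimum, by 0.5 kcal/mol, which counts as about the same, both in electronic energy in the gas phase. I close the list with the last level: set against B3LYP-D3(BJ)/def2-SVP, ωB97X-D/def2-SVP//B3LYP-D3(BJ)/def2-SVP moves the barrier, counted from the reactant at its lowest located minimum, by 0.9 kcal/mol, which counts as about the same, both in electronic energy in the gas phase.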